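Give a chemist only the drawing and the list of changing bonds, and there is no energy, no distance and no charge to look at. The step as drawn is `c1ccc([C:2]([CH:5]=[C:4]=[O:9])=[O:6])cc1.FC(F)[CH:3]=[O:1]>>FC(F)[C@@H:3]1[O:6][C:2](c2ccccc2)=[CH:5][C:4](=[O:9])[O:1]1`. The step drawn here, read from left to right, is a [4+2] cycloaddition of an alpha-oxoketene with a carbonyl compound to a 1,3-dioxin-4-one. Partner A is `[O:9]=[C:4]=[CH:5][C:2](=[O:6])c1ccccc1`, which bears C2, C4, C5, O6 and O9, and partner B is `[O:1]=[CH:3]C(F)F`, which bears O1 and C3.

Reading the drawing atom by atom, C2 of partner A carries the phenyl ring and the ketone oxygen O6. C5 links C2 to the ketene carbon C4, and C4 carries O9. Partner B is an aldehyde with a difluoromethyl group on C3. Two bonds form, O6-C3 and C4-O1. As drawn, C2-C5 rises to a double bond, while O6-C2, C5-C4 and C3-O1 each drop to a single bond. The product has a six-membered ring. In that ring C3 is bonded to two oxygens, O6 and O1, and O9 remains the carbonyl oxygen on C4. The drawing shows no change at the phenyl ring or at the difluoromethyl group. What the drawing cannot tell is how far the new bonds have come at the top of the climb, or how high that climb is.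

The forecaster reasoned that O6, C2, C5 and C4 would act as the four-atom part and that C3 and O1 would act as the two-atom part. The forecaster judged that C4 should be strongly electrophilic. It reasoned that O1 would approach C4 as a nucleophile. The forecaster expected C4-O1 to be partly formed at the transition state. O6 was thought to be a weak nucleophile, and O6-C3 was expected to stay long until negative charge had built on the ketene fragment. The forecaster reasoned that the difluoromethyl group would make O1 a weaker nucleophile, and that it would make C3 a better acceptor for O6. The forecaster guessed a figure for the barrier and a length for each forming bond. It pictured the transition state as central between the separated molecules and the closed ring.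

Now to the calculation, beginning with the structure at the top of the path. The optimised transition state carries a single imaginary frequency of 135i cm-1. Of the stretching of the two forming bonds in the imaginary mode, C4-O1 makes up 70%. Start with the new bond to the aldehyde carbon, where the structure has an O6-C3 distance of 2.12 Å at the transition state. The forecast of 2.30 Å for O6-C3 came out 0.18 Å too long. Next comes the bond to the ketene carbon, with a C4-O1 distance of 2.19 Å. The forecast of 1.80 Å for C4-O1 came out 0.39 Å too short. For scale, the closed ring has an O6-C3 distance of 1.41 Å at the product end of the path and a C4-O1 distance of 1.39 Å.

Distances are one measure of a bond, and bond orders are another. Charges are IAO charges and bond orders are Wiberg bond orders in the IAO basis, at B3LYP-D3(BJ)/def2-SVP. The two new bonds appear as O6-C3 with a bond order of 0.19 at the transition state and C4-O1 with a bond order of 0.15. Inside partner A the structure shows C2-C5 with a bond order of 1.17, O6-C2 with a bond order of 1.60 and C5-C4 with a bond order of 1.49. The remaining two entries are C3-O1 with a bond order of 1.73 and O9-C4 with a bond order of 2.09. Set against the whole path, O6-C3 stands at 18% of its change in bond order, and C4-O1 stands at 15% of its change in bond order. On average the two forming bonds stand at 16% of their change in bond order. At the transition state, O6-C3 and C4-O1 are about equally far along. The blind forecast that the transition state would be central does not hold: the saddle point is early.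

A look at the two oxygens that take part in the new bonds comes next. The ketone oxygen goes from O6 with a charge of -0.48 e at the reactant end of the path to O6 with a charge of -0.43 e at the transition state. The aldehyde oxygen goes from O1 with a charge of -0.37 e at the reactant end of the path to O1 with a charge of -0.41 e at the transition state.

The separate molecules can also be compared through their frontier orbitals. Partner A has the HOMO of partner A at -7.1 eV at B3LYP-D3(BJ)/def2-SVP and the LUMO of partner A at -1.9 eV at B3LYP-D3(BJ)/def2-SVP. Partner B has the HOMO of partner B at -7.9 eV at B3LYP-D3(BJ)/def2-SVP and the LUMO of partner B at -1.9 eV at B3LYP-D3(BJ)/def2-SVP. The gap from the HOMO of partner A to the LUMO of partner B at B3LYP-D3(BJ)/def2-SVP, 5.2 eV, is smaller than the gap from the HOMO of partner B to the LUMO of partner A at B3LYP-D3(BJ)/def2-SVP, 6.0 eV.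

That leaves the energies. Energies are given in electronic energy at ωB97X-D/def2-TZVP//B3LYP-D3(BJ)/def2-SVP in the gas phase, unless something else is named, and a barrier is counted from the separated molecules. For the whole change, from the two open molecules to the ring, the calculation has a reaction energy of -32.1 kcal/mol in electronic energy between the separate, relaxed molecules of the two sides at ωB97X-D/def2-TZVP//B3LYP-D3(BJ)/def2-SVP in the gas phase. The climb to the transition state comes out as a barrier of 4.2 kcal/mol in electronic energy above the separated molecules at ωB97X-D/def2-TZVP//B3LYP-D3(BJ)/def2-SVP in the gas phase. The blind forecast of 12.0 kcal/mol for the barrier in electronic energy above the separated molecules at ωB97X-D/def2-TZVP//B3LYP-D3(BJ)/def2-SVP in the gas phase came out 7.8 kcal/mol too high.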